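In the reactant of `C[Si](C)(C)/[CH:6]=[CH:9]/[C:4](C)(C)[O:1][C:2]#[N:5]>>C[Si](C)(C)[C@@H:6]([CH:9]=[C:4](C)C)[N:5]=[C:2]=[O:1]`, C4 carries two methyl groups and O1, and O1 carries the cyano group, with C2 triple-bonded to N5. C4 is joined to the alkene carbon C9, and the other alkene carbon, C6, carries the trimethylsilyl group. In the product, C6 carries the silicon group and N5, and C9 is doubly bonded to C4, which keeps both methyl groups. So N5-C6 forms and O1-C4 breaks. C2-O1 rises to a double bond, C4-C9 rises to a double bond, C2-N5 drops to a double bond and C9-C6 drops to a single bond. At the transition state the reacting atoms form a ring of six atoms.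

As drawn, from left to right, this step is a [3,3]-sigmatropic rearrangement of an allylic cyanate or thiocyanate to an isocyanate or isothiocyanate.

The forecaster pictured one cyclic motion with no ionization. It reasoned that the tertiary C4 would release oxygen easily, which should ease the barrier. The forecaster reasoned that an isocyanate would be far more stable than a cyanate. It expected a further gain from the more substituted alkene.

How high is the climb, then? Unless something else is named, an energy here is an electronic energy at ωB97M-V/def2-TZVP on geometries from B3LYP-D3(BJ)/def2-SVP in the gas phase and a barrier is counted from the reactant at its lowest located minimum. On that footing the calculation arrives at a barrier of 14.3 kcal/mol in electronic energy above the reactant at its lowest located minimum at ωB97M-V/def2-TZVP//B3LYP-D3(BJ)/def2-SVP in the gas phase. The blind forecast of 21.0 kcal/mol for the barrier in electronic energy above the reactant at its lowest located minimum at ωB97M-V/def2-TZVP//B3LYP-D3(BJ)/def2-SVP in the gas phase lies 6.7 kcal/mol over the calculated value.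

That figure is a bare electronic number, and a chemist planning a reaction will want to see what the other kinds of energy make of it. The first step away from it brings a barrier of 13.3 kcal/mol in electronic energy with zero-point energy above the reactant at its lowest located minimum at ωB97M-V/def2-TZVP//B3LYP-D3(BJ)/def2-SVP in the gas phase. Moving on to enthalpy, the calculation has a barrier of 13.1 kcal/mol in enthalpy above the reactant at its lowest located minimum at ωB97M-V/def2-TZVP//B3LYP-D3(BJ)/def2-SVP in the gas phase.

The free energy of activation is the free-energy gap between the saddle point and the reactant, the quantity that goes into the rate of a step. Here the harmonic treatment yields a barrier of 14.5 kcal/mol in free energy (harmonic, 1 atm) above the reactant at its lowest located minimum at ωB97M-V/def2-TZVP//B3LYP-D3(BJ)/def2-SVP in the gas phase. Treating the low modes differently gives a barrier of 13.7 kcal/mol in free energy (low modes after Grimme, 1 atm) above the reactant at its lowest located minimum at ωB97M-V/def2-TZVP//B3LYP-D3(BJ)/def2-SVP in the gas phase. The other standard state brings a barrier of 13.7 kcal/mol in free energy (low modes after Grimme, 1 M) above the reactant at its lowest located minimum at ωB97M-V/def2-TZVP//B3LYP-D3(BJ)/def2-SVP in the gas phase.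

How much hangs on the method? One set of structures, the saddle point and the minima on both sides as optimised at B3LYP-D3(BJ)/def2-SVP, gives a barrier in electronic energy above the reactant at its lowest located minimum in the gas phase of 7.9 kcal/mol at B3LYP-D3(BJ)/def2-SVP, 8.0 kcal/mol at B3LYP-D3(BJ)/6-31G(d), 17.8 kcal/mol at M06-2X/6-31G(d), 14.0 kcal/mol at ωB97X-D/def2-TZVP and 14.3 kcal/mol at ωB97M-V/def2-TZVP.

Solvent comes last. The barrier, counted from the reactant at its lowest located minimum, falls by 1.7 kcal/mol on the way from the gas phase into the SMD (solvation model based on density) continuum model of acetonitrile, at B3LYP-D3(BJ)/def2-SVP, in electronic energy.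

Where does the step lead? The step delivers a reaction energy that comes to -21.7 kcal/mol in electronic energy between the minima at the two ends of the path at ωB97M-V/def2-TZVP//B3LYP-D3(BJ)/def2-SVP in the gas phase. The blind forecast of -27.0 kcal/mol for the reaction energy in electronic energy between the reactant and the product, each at its lowest located minimum at ωB97M-V/def2-TZVP//B3LYP-D3(BJ)/def2-SVP in the gas phase lies 5.3 kcal/mol under the calculated value.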